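Which bonds change when this ring carbon gives up its hydrogen to the nitrogen beside it, and how high is the barrier for that?

Begin with what the drawing puts at the reacting atoms: `Cc1no[cH:1][n:8]1>>Cc1n[o+][c-:1][nH:8]1`. The class of this step gathers steps that start from one molecule, drawn from two public data sets and recomputed at one level, in each of which, as here, a hydrogen-nitrogen bond forms and a carbon-hydrogen bond breaks. Membership goes by the changing bonds and by which of them share an atom, not by what else the molecule bears; the largest member has 9 non-hydrogen atoms.

Now take the reactant atom by atom. It is a single neutral molecule built on a five-membered ring of two carbons, two nitrogens and one oxygen. C1 is the ring carbon that carries H1, the only hydrogen on the ring, and its two ring neighbours are the ring oxygen and N8. N8 bears no hydrogen in the reactant. Its other neighbour is the second ring carbon, and that carbon carries the methyl group, the only substituent on the ring. The ring oxygen is joined to the other ring nitrogen, and this nitrogen is bonded to the methyl-bearing carbon.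

Two bonds change, one of each kind: C1-H1 breaks and N8-H1 forms. What is new in the product is the N-H bond at N8 and a pair of formal charges. C1 now bears no hydrogen and is drawn with a negative charge, and the ring oxygen bonded to it is drawn with a positive charge. The product as a whole stays neutral, with the two charges on adjacent ring atoms.

The two barriers are taken from the minimum at the reactant end of the path; one level serves throughout, B3LYP-D3(BJ)/def2-SVP, for geometries and harmonic frequencies too; free energies are for an ideal gas at 1 atm, 298.15 K; in this class one molecule passes through the saddle point. The Gibbs free energy of activation is the electronic barrier plus the changes in zero-point energy and thermal enthalpy, plus the entropy term, which is minus the temperature times the change in entropy. This step's barrier is 76.9 kcal/mol in electronic energy and 72.5 kcal/mol in free energy: a correction of -4.4 kcal/mol. One molecule keeps its translation and nearly all its rotation: the entropy term alone comes to -0.2 kcal/mol. 197 steps of the class are counted: their median correction is -3.7 kcal/mol, and four of five run from -4.4 kcal/mol to -3.0 kcal/mol; this step's correction lies at the lower end of that range. Taking 3.7 kcal/mol off the electronic barrier of each of these steps gave the one in free energy to within 0.7 kcal/mol in at least four cases in five: the margin to keep. On this step the rule predicts 73.2 kcal/mol, the calculation finds 72.5 kcal/mol, 0.7 kcal/mol away, inside the margin.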